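Student: What happens when this four-membered ring opens, and how high is the barrier to it?

Tutor: Take the groups off the drawing, from left to right: `COc1ccc([C:3]2=[CH:6][C:1](=O)[C@H:9]2C#N)cc1>>COc1ccc(/[C:3]([CH:6]=[C:1]=O)=[CH:9]/C#N)cc1`. The reactant on the left is a four-membered ring of carbons, running C1, C6, C3, C9 and back to C1. C1 is the carbonyl carbon and carries the oxygen. C3 carries an aryl ring with a methoxy group at its para position, and C3 shares the ring's double bond with C6, which holds one hydrogen. C9 carries the cyano group and one hydrogen, and it is a stereocentre as drawn. So C9 stands between the carbonyl carbon and the aryl-bearing carbon.

Now look at the right side. The ring is gone and the same carbons form an open chain. C1 has a double bond to the oxygen and a double bond to C6, so that end of the molecule is a ketene. C3 holds the aryl ring, C6 and C9, and a double bond joins C3 to C9. C9 still carries the cyano group, and the aryl ring and the cyano group stand on opposite sides of that double bond as drawn.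

Now we can say what has to change. C1-C9 breaks, and it is the one bond that breaks. In the same step, C1-C6 rises to a double bond, C3-C9 rises to a double bond, and C6-C3 drops to a single bond. No hydrogen moves: C6 and C9 each keep their own. Both structures are neutral, with no formal charge on any atom as drawn, and one molecule gives one molecule.

That leaves one thing to ask of the calculation: how high the saddle point between these two structures stands. Energies are electronic, at B3LYP-D3(BJ)/def2-SVP; the barrier is counted from the minimum at the reactant end of the path; each number in a solvent rests on single points at the gas-phase geometries and is set against the gas phase; 0.5 kcal/mol or less counts as about the same. For this ring opening, the calculation finds a barrier of 21.0 kcal/mol in the gas phase. For acetonitrile, the conductor-like model lowers the barrier by 0.3 kcal/mol; SMD leaves it unchanged to the tenth of a kcal/mol: both count as about the same as in the gas phase. For toluene, the conductor-like model lowers the barrier by 0.1 kcal/mol; SMD raises it by 0.2 kcal/mol: both count as about the same as in the gas phase. Between the two solvents in the conductor-like model the barrier differs by 0.2 kcal/mol, which counts as about the same. Charges are IAO charges. The labelled atoms are C1, C3, C6 and C9, the carbons of the reactant's ring as drawn, and at them C1-C9 breaks, C1-C6 rises to a double bond, C3-C9 rises to a double bond, and C6-C3 drops to a single bond. Signs aside, the labelled atoms bear 0.23 e more charge at the transition state than at the reactant end of the path. In every 100 steps computed alike whose labelled atoms bear over 0.10 e more charge, signs aside, at the transition state, acetonitrile in the conductor-like model lowers the barrier in 64, raises it in 16 and leaves it about the same in 20: this step belongs to the 20 with about the same barrier; in SMD acetonitrile leaves this step's barrier about the same.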